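The question is how high the barrier of the step `[CH2:4]=[NH+:8][CH2-:2].CC[C:7](C)=[CH2:3]>>CC[C@@:7]1(C)[CH2:2][NH:8][CH2:4][CH2:3]1` stands, how long the two forming bonds are at the transition state, and where on the path that transition state lies. The forecaster reasoned that a dipole with no stabilizing group at either terminus would be high-lying and very reactive. As drawn, from left to right, this step is a 1,3-dipolar cycloaddition of an azomethine ylide to an alkene. Partner A is `[CH2:4]=[NH+:8][CH2-:2]`, which bears C2, C4 and N8, and partner B is `[CH2:3]=[C:7](C)CC`, which bears C3 and C7.

The drawing of partner A places N8 between C2 and C4, with a formal positive charge on N8 and a formal negative charge on C2. C4 is joined to N8 by a double bond, and C2 is joined to N8 by a single bond. In partner B, C3 is a terminal methylene end of the double bond, while C7 carries a methyl and an ethyl group. C4-C3 and C2-C7 form in the same step, and the product is a five-membered ring of N8 and four carbons. The double bonds C4-N8 and C3-C7 drop to single bonds. In the product N8 bears one hydrogen and no charge, and C7 keeps its methyl and ethyl groups as a ring carbon.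

The forecaster mistakenly expected the frontier orbitals of this dipole, whose HOMO in fact lies well above a simple alkene's, to lie close in energy to those of a plain alkene. The barrier should then stay near what a bare dipole and a simple alkene would show, and the tertiary character of C7 should raise it a little. The forecaster reasoned that terminal C3 would be the open end, so C4-C3 should be the more advanced bond and the shorter one. The forecaster judged that C7 would become a quaternary center bearing two alkyl groups, so C2-C7 should stay the longer bond. The forecaster concluded that so reactive a dipole and a strongly exothermic reaction would put the transition state early along the path.

In the calculation, the path has a single stage, and the saddle point carries a single imaginary frequency of 299i cm-1. The distances are the natural place to begin. The optimised structure has a C4-C3 distance of 2.49 Å at the transition state. The forecast of 2.22 Å for C4-C3 was 0.27 Å too short. At the substituted end of the alkene, the new bond comes out with a C2-C7 distance of 2.47 Å. The forecast of 2.48 Å for C2-C7 was 0.01 Å too long, which counts as a hit. The motion across the saddle point involves both new bonds: C4-C3 makes up 49% of the stretching of the two forming bonds in the imaginary mode, and C2-C7 makes up 51% of the stretching of the two forming bonds in the imaginary mode.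

The bonds themselves come next, and bond orders are Wiberg bond orders in the IAO basis and charges are IAO charges, at B3LYP-D3(BJ)/def2-SVP. The two new bonds carry a C4-C3 bond order of 0.26 at the transition state and a C2-C7 bond order of 0.24. Inside the partners the calculation has a C4-N8 bond order of 1.35, an N8-C2 bond order of 1.34 and a C3-C7 bond order of 1.65. Along the path C4-C3 and C2-C7 change together, and at the transition state, C4-C3 and C2-C7 are about equally far along. C4-C3 has covered 26% of the way to its product bond order at the transition state, and C2-C7 has covered 25% of the way to its product bond order. On average the two forming bonds stand at 25% of their change in bond order. On the position of the saddle point, the blind forecast that the transition state would be early holds: this is an early transition state.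

Now the charges. Between the two molecules, partner A has given up 0.11 e of charge at the transition state, and partner B has taken up 0.11 e of charge at the transition state. At one end of the dipole the calculation has a charge of -0.37 e on C4 at the reactant end of the path and then a charge of -0.29 e on C4 at the transition state. The other end shows a charge of -0.39 e on C2 at the reactant end of the path and then a charge of -0.30 e on C2 at the transition state. On the alkene the terminal carbon has a charge of -0.33 e on C3 at the reactant end of the path and then a charge of -0.33 e on C3 at the transition state. Its neighbour has a charge of 0.05 e on C7 at the reactant end of the path and then a charge of 0.00 e on C7 at the transition state.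

What remains is the energy. The setting, unless another is named: electronic energy, ωB97M-V/def2-TZVP//B3LYP-D3(BJ)/def2-SVP, the gas phase, with a barrier measured from the separated molecules. Reaching the saddle point takes 6.0 kcal/mol of electronic energy to distort partner A into its transition-state shape at B3LYP-D3(BJ)/def2-SVP in the gas phase. It also takes 6.1 kcal/mol of electronic energy to distort partner B into its transition-state shape at B3LYP-D3(BJ)/def2-SVP in the gas phase. The distorted partners then meet with an electronic interaction energy of -11.3 kcal/mol between the two distorted partners at the transition state at B3LYP-D3(BJ)/def2-SVP in the gas phase. Over the whole step the calculation arrives at a reaction energy of -70.4 kcal/mol in electronic energy between the separate, relaxed molecules of the two sides at ωB97M-V/def2-TZVP//B3LYP-D3(BJ)/def2-SVP in the gas phase. The height asked for at the outset is a 3.3 kcal/mol barrier in electronic energy above the separated molecules at ωB97M-V/def2-TZVP//B3LYP-D3(BJ)/def2-SVP in the gas phase. The blind forecast of 9.0 kcal/mol for the barrier in electronic energy above the separated molecules at ωB97M-V/def2-TZVP//B3LYP-D3(BJ)/def2-SVP in the gas phase was 5.7 kcal/mol too high.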